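At the reactant end of the path the five-membered ring of `c1ccc(-[n:7]2[n:9][n:3][c:8](-c3ncco3)[n:5]2)cc1` is whole. Going round it, N7 is bonded to N9, N9 to N3, N3 to C8, C8 to N5, and N5 back to N7, so the ring holds four nitrogens and one carbon. N7 carries a phenyl ring. C8 carries a second five-membered ring, whose carbon joined to C8 stands between one oxygen and one nitrogen.

The right side of the reaction as drawn holds two species, `c1ccc([N-:7][N+:5]#[C:8]c2ncco2)cc1` and `[N:9]#[N:3]`. The step drawn here, read from left to right, is a loss of dinitrogen from a 2,5-disubstituted tetrazole to a nitrile imine.

Two bonds break in the drawing, C8-N3 and N7-N9. N9 and N3 leave the ring as a pair, joined by a triple bond. The other species is an open chain: the phenyl ring on N7, then N5, then C8 with its five-membered ring. N7 bears a formal negative charge, N5 a formal positive charge, and a triple bond joins N5 to C8. The drawing leaves open how the two breaks are spaced along the path, where the transition state lies and how high it stands.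

The level is B3LYP-D3(BJ)/def2-SVP in the gas phase and the energies are given in electronic energy, unless something else is named; a barrier is counted from the minimum at the reactant end of the path. Throughout, by bond order is meant the Wiberg bond order in the IAO basis, by charge the IAO charge.

What are the lengths and bond orders of C8-N3 and N7-N9 near the start of the stretch? 2% into the stretch of the path in which the bonds change, the electronic energy at B3LYP-D3(BJ)/def2-SVP in the gas phase stands at 10.7 kcal/mol above the minimum at the reactant end of the path; C8-N3 is 1.37 Å long (bond order 1.27), N7-N9 is 1.46 Å long (1.13).

Do N7-N9 and C8-N3 break together or one after the other? Along the path N7-N9 changes before C8-N3. N7-N9 is half changed at 28% of the stretch of the path in which the bonds change, and C8-N3 is half changed at 59% of that stretch. The path runs in two stages through a single transition state, with no minimum between them.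

Where on this stretch does the transition state lie? The transition state lies at 64% of the stretch of the path in which the bonds change.

How far have the bond changes come at that transition state? Judged by how far the bond changes have come at the transition state, 70% on average (under 40% early, over 60% late), the transition state is late; the per cent of the stretch says where it lies on the way, which is another measure.

How high does the transition state stand? The calculation finds a barrier in electronic energy above the minimum at the reactant end of the path at B3LYP-D3(BJ)/def2-SVP in the gas phase that comes to 38.6 kcal/mol. Beside it stands a barrier in electronic energy above the minimum at the reactant end of the path at ωB97M-V/def2-TZVP//B3LYP-D3(BJ)/def2-SVP in the gas phase that comes to 48.0 kcal/mol.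

What is left of C8-N3 and N7-N9 near the close of the stretch? 99% into the stretch of the path in which the bonds change, the electronic energy at B3LYP-D3(BJ)/def2-SVP in the gas phase stands at 26.6 kcal/mol above the minimum at the reactant end of the path; C8-N3 is 2.39 Å long (bond order 0.08), N7-N9 is 2.54 Å long (0.06). At 99% of that stretch the path is not yet at its end: the energy there lies 8.4 kcal/mol above the minimum at the product end of the path. For the whole step, the computed path has a reaction energy in electronic energy between the minima at the two ends of the path at B3LYP-D3(BJ)/def2-SVP in the gas phase that comes to 18.2 kcal/mol.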